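`[Ru:3]<-1([Cl])([Cl])(<-[C]2N(C=CN2c2c(C)cccc2C)c2c(cccc2C)C)(<-[CH2:2]=[CH:4]1CCc1[nH]c2ccccc2c(c1)=O)=[CH:1]c1ccc(cc1)F`

We begin with what stays put on both sides of the board: the fluorophenyl group on C1, and on C4 the chain that ends in a quinolone. The step itself reads `[Ru:3]<-1([Cl])([Cl])(<-[C]2N(C=CN2c2c(C)cccc2C)c2c(cccc2C)C)(<-[CH2:2]=[CH:4]1CCc1[nH]c2ccccc2c(c1)=O)=[CH:1]c1ccc(cc1)F>>[Ru:3]1([Cl])([C@@H:4]([CH2:2][C@H:1]1c1ccc(cc1)F)CCc1cc(=O)c2c([nH]1)cccc2)(<-[C]1N(c2c(cccc2C)C)C=CN1c1c(C)cccc1C)[Cl]`. The step is the closure of a four-membered ring from a ruthenium carbene and a bound alkene. The ligands on Ru3 at the start include a dixylyl imidazolylidene carbene and two chloride ligands. The source of the energies and structures is OrbMol v2, which is a neural network potential; OrbMol v2 was fitted to ωB97M-V/def2-TZVPD, and a small network trained at that level on similar steps corrected both geometries and energies. All three points were treated as singlets. On the drawing, C1 is the carbene carbon, C2 the unsubstituted end of the alkene and C4 its substituted end. In the drawing C1-C2 forms; the side-on hold of the alkene gives way to a bond from C4 to Ru3.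

The drawing leaves us several things to ask. What happens to the carbene bond Ru3-C1 as the new bond builds? What happens to the alkene bond C4-C2? How far apart are C1 and C2 at the transition state? Where does C2 end up relative to the metal? What does the angle at Ru3 between C1 and C4 do? And what does all of this cost in energy?

We write the lengths down in the order of our list. Ru3-C1 is 1.83 Å before the step, 1.86 Å at the saddle point and 1.96 Å after the step. C4-C2 passes from 1.36 Å before the step to 1.41 Å at the saddle and to 1.59 Å after the step. C1-C2 runs from 2.15 Å at the saddle point to 1.58 Å after the step. Turning to the metal and the former alkene carbons, at the saddle point Ru3-C4 is 2.13 Å, after the step 1.94 Å. Ru3-C2 goes from 2.27 Å at the saddle to 2.19 Å after the step. At the end C2 touches Ru3, though no bond is drawn. Before the step the angle C1-Ru3-C4 is 111°, at the saddle point 98°, after the step 88°.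

That leaves the energy ledger. Barriers count from the first minimum, in gas-phase electronic energy. On that scale the step asks for a climb of 2.0 kcal/mol to the saddle point. One initial conformer lies behind the barrier. The second minimum sits 3.8 kcal/mol below the first. The second minimum then faces a barrier that comes to 5.8 kcal/mol for the way back. One barrier of the step, forward or back, lies near the error of the method. Zero-point energy is left out of the electronic energies. Just this one step of the cycle was computed.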